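An ethyl ester on one ring carbon and a methyl group on the neighbouring ring carbon stand next to the reacting atoms in `CCOC(=O)[C@@H]1[C@@H](C)[C@@H:3]2[C:8](=O)[O:5][C@H:7]1[CH:2]=[CH:1]2>>O=[C:8]=[O:5].CCOC(=O)[C@@H]1[C@@H](C)[CH:3]=[CH:1][CH:2]=[CH:7]1`. As drawn, from left to right, this step is a retro-Diels-Alder loss of carbon dioxide from the bicyclic adduct of a 2-pyrone and an alkene.

The left side is one molecule, `CCOC(=O)[C@@H]1[C@@H](C)[C@H:3]2[CH:1]=[CH:2][C@@H:7]1[O:5][C:8]2=O`. Its two bridgehead carbons are C3 and C7, each with one hydrogen. Three bridges of two atoms join them: the lactone bridge of C8 and O5, the alkene bridge of C1 and C2, and a saturated bridge of the ester-bearing and methyl-bearing carbons. C3 is bonded to C8, to C1 and to the methyl-bearing carbon. C7 is bonded to O5, to C2 and to the ester-bearing carbon. C8 is the carbonyl carbon of the lactone, and it carries a doubly bonded oxygen as well as O5. C1 and C2 each carry one hydrogen.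

The right side holds two molecules. One is carbon dioxide, `O=[C:8]=[O:5]`, built from C8, O5 and the carbonyl oxygen of the lactone. The other is a cyclohexadiene, `CCOC(=O)[C@H]1[CH:7]=[CH:2][CH:1]=[CH:3][C@@H]1C`, with a ring of six atoms. C3-C8 breaks, and C7-O5 breaks. O5-C8 rises to a double bond. In the carbon ring, C3-C1 rises to a double bond, C2-C7 rises to a double bond, and C1-C2 drops to a single bond. The diene ends at C3, beside the methyl-bearing carbon, and at C7, beside the ester-bearing carbon.

By reaction energy is meant the difference between the separate, relaxed molecules of the two sides; the energies are electronic, in the gas phase; one set of geometries, optimised at B3LYP-D3(BJ)/def2-SVP, serves both levels. For this step the calculation gives a reaction energy of -3.1 kcal/mol at M06-2X/def2-TZVP and of -1.2 kcal/mol at ωB97M-V/def2-TZVP; the shift is +1.9 kcal/mol. Within the class, over 384 counted steps, the shift has its median at +1.8 kcal/mol; +1.4 kcal/mol to +2.4 kcal/mol holds eight of ten; among those counted, this step lies inside that span. As to a further step of the class, the class's rule gives that step's reaction energy at ωB97M-V/def2-TZVP as the one at M06-2X/def2-TZVP plus 1.8 kcal/mol, give or take 0.6 kcal/mol, as far as that span reaches from the median; what the margin covers is the shift's spread among the counted steps, not the error of either level. This step by the rule: -3.1 kcal/mol plus 1.8 kcal/mol comes to -1.3 kcal/mol, where ωB97M-V/def2-TZVP gives -1.2 kcal/mol; the difference, 0.1 kcal/mol, is inside the margin.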